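`C[SiH:8](C)[O:1]/[C:5](C(F)(F)F)=[CH:3]\[C:4](C(F)F)=[O:9]>>C[SiH:8](C)[O:9]/[C:4](C(F)F)=[CH:3]\[C:5](C(F)(F)F)=[O:1]`

`C[SiH:8](C)[O:1]/[C:5](C(F)(F)F)=[CH:3]\[C:4](c1ccccn1)=[O:9]>>C[SiH:8](C)[O:9]/[C:4](c1ccccn1)=[CH:3]\[C:5](C(F)(F)F)=[O:1]`

The two reactions drawn here belong to one class: read from left to right, each is a 1,5-shift of a silyl group between the two oxygens of a silyl enol ether of a 1,3-dicarbonyl compound.

Same in both: the silyl group, the trifluoromethyl group on C5, and the chain of three carbons C5, C3 and C4 with an oxygen at each end. Silicon Si8 carries two methyl groups and one hydrogen, and it is bonded to O1 in each reactant. O1 sits on C5, C5 is double-bonded to C3, and C3 bears one hydrogen and is single-bonded to C4. C4 is a ketone carbon, with O9 as its carbonyl oxygen. Each reactant is therefore a silyl enol ether at one end of the chain and a ketone at the other.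

The drawn change is identical for both members. O9-Si8 forms and O1-Si8 breaks. Along the chain, C5-O1 rises to a double bond, C3-C5 drops to a single bond, C4-C3 rises to a double bond and O9-C4 drops to a single bond.

The one changed group sits on C4. In the difluoromethyl member it is a carbon with two fluorines and one hydrogen. In the 2-pyridyl member it is a six-membered ring with one nitrogen, joined through the ring carbon next to that nitrogen. C4 is itself a reacting atom, and it is directly bonded to O9, the oxygen that receives silicon.

Each product is an isomer of its reactant: a trifluoromethyl ketone at C5, with the silyl enol ether on O9 at C4. C4 carries the difluoromethyl group in one product and the 2-pyridyl ring in the other.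

At 1.0 kcal/mol or less a gap counts as too close to call; the level B3LYP-D3(BJ)/def2-SVP and the gas phase apply to every barrier here; the zero of both barriers is the reactant at its lowest located minimum; one set of geometries, from B3LYP-D3(BJ)/def2-SVP, serves both kinds of energy, and the harmonic frequencies come from there too; 298.15 K and 1 atm, ideal gas, are the conditions of the free energies.

In electronic energy the barrier is 11.0 kcal/mol for the difluoromethyl member and 9.3 kcal/mol for the 2-pyridyl member; the gap is 1.7 kcal/mol, and the lower barrier is the 2-pyridyl member's.

In free energy the calculation gives 12.4 kcal/mol for the difluoromethyl member and 10.4 kcal/mol for the 2-pyridyl member; the 2-pyridyl member's is the lower by 2.0 kcal/mol.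

The barriers move by +1.4 kcal/mol for the difluoromethyl member and by +1.1 kcal/mol for the 2-pyridyl member between electronic energy and free energy; the gap between the two, counted as the 2-pyridyl member's barrier less the difluoromethyl member's, changes from -1.7 kcal/mol to -2.0 kcal/mol, by 0.3 kcal/mol.

With 42 pairs of 51 reactions of this class counted, a single barrier moves by a median of 1.2 kcal/mol, the gap of a pair by a median of 0.4 kcal/mol, signs left aside; eight of ten gaps stay within 0.6 kcal/mol; among the 16 pairs with a called gap in electronic energy the order is the same in free energy for 13, the other way round for none and too close to call for 3; this pair is one of those counted.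

Turning to a further pair of the class, the gap in electronic energy carries over to free energy as it is, within 0.6 kcal/mol in eight cases of ten; a single barrier is another matter: its median move, 1.2 kcal/mol, is at least twice the gap's, 0.4 kcal/mol; how true the harmonic treatment is lies outside these numbers.

With 0.3 kcal/mol, the move of this pair's gap lies within the allowance of 0.6 kcal/mol; the order of the two holds, with the 2-pyridyl member the lower in electronic energy as in free energy.

How often such an estimate holds was counted on some computed cases of the class; for further cases it may hold less often.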